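The one bond that has to be broken in `[CH2-][C:9]1=[N:4]CC=[N+:6]1C>>C=[C:9]=[N:4]C/C=[N:6]/C` is N6-C9, and the other bond in question is the exocyclic carbon-carbon bond, which shares the atom C9 with it. The steps classed with this one are steps that start from one molecule, taken from a public data set and computed anew; they share one pattern of bonds with it: a carbon-nitrogen bond breaks and a carbon-carbon single bond becomes a double bond. The class takes in which changing bonds share an atom and leaves out all else in a structure; in size the members go up to 10 non-hydrogen atoms.

The reactant is a single uncharged molecule drawn with two formal charges, built on a five-membered ring of C9, N4, N6 and two further carbons, one a methylene group and one a methine group. C9 stands between the two nitrogens in the ring and carries an exocyclic methylene carbon, joined to it by a single bond and drawn with the negative formal charge. N4 is joined to C9 by a double bond and to the ring methylene group by a single bond. N6 bears the positive formal charge: it is joined to C9 by a single bond and to the ring methine carbon by a double bond, and it carries a methyl group. As N6-C9 breaks, the ring opens and the product is an open chain. In it C9 bears two double bonds, one to the terminal methylene carbon and one to N4. N6 is now joined to two carbons, and both formal charges are gone.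

The two barriers are taken from the minimum at the reactant end of the path; one level serves throughout, B3LYP-D3(BJ)/def2-SVP, for geometries and harmonic frequencies too; free energies are for an ideal gas at 1 atm, 298.15 K; in this class one molecule passes through the saddle point. To the electronic barrier are added the changes in zero-point energy and thermal enthalpy and the entropy term, which is minus the temperature times the change in entropy. For this step the calculation gives 4.0 kcal/mol in electronic energy and 3.3 kcal/mol in free energy: its correction is -0.7 kcal/mol. Four in five of 74 counted steps of the class show a correction from -1.6 kcal/mol to -0.5 kcal/mol, median -1.0 kcal/mol; this step's correction lies inside that range. On a further step of the class take 1.0 kcal/mol off the electronic barrier and keep a margin of 0.6 kcal/mol: that held in at least four of five counted steps. What the median correction gives here, 3.0 kcal/mol, misses the computed 3.3 kcal/mol by 0.3 kcal/mol: inside the margin.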